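Five atoms make up the ring of reacting atoms at the saddle point of `C[N:9]=[N+:4]=[N-:2].Fc1cccc(C[C:7]#[CH:1])c1>>C[n:9]1[n:4][n:2][c:7](Cc2cccc(F)c2)[cH:1]1`: N9, N4 and N2 from the chain of three nitrogens, C7 and C1 from the carbon-carbon triple bond. The step drawn here, read from left to right, is a 1,3-dipolar cycloaddition of an azide to an alkyne. In the drawn structures, N9 carries the methyl group and N2 is the terminal nitrogen at the other end of the chain. C1 is the alkyne carbon that bears hydrogen, and C7 bears the methylene group leading to the fluorinated benzene ring. Two new bonds are drawn, N9-C1 and N2-C7. These join the ends of the two partners, so the product holds a ring of five atoms, with the methyl group on N9 and the fluorobenzyl substituent on C7.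

The saddle point and the minima on both sides were optimised at B3LYP-D3(BJ)/def2-SVP, and every other level discussed here is a single point on those geometries. What barrier does each level assign to this one saddle point? What reaction energy does each give, and how far does each barrier stand from the value at the geometry's own level? Which level is right lies outside what this comparison can show. Here the level is B3LYP-D3(BJ)/def2-SVP in the gas phase, energies are told in electronic energy and a barrier is measured from the complex of the two partners, save where something else is named.

The geometry's own level gives an 18.8 kcal/mol barrier in electronic energy above the complex of the two partners at B3LYP-D3(BJ)/def2-SVP in the gas phase. The single point that keeps the basis set of that level gives a 20.5 kcal/mol barrier in electronic energy above the complex of the two partners at B3LYP/def2-SVP//B3LYP-D3(BJ)/def2-SVP in the gas phase. A single point in the other basis set gives a 19.7 kcal/mol barrier in electronic energy above the complex of the two partners at B3LYP/6-31G(d)//B3LYP-D3(BJ)/def2-SVP in the gas phase. The remaining level, in that same basis set, gives a 22.1 kcal/mol barrier in electronic energy above the complex of the two partners at M06-2X/6-31G(d)//B3LYP-D3(BJ)/def2-SVP in the gas phase.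

Now the reaction energies, taken in the same order. The geometry's own level gives a reaction energy that comes to -71.4 kcal/mol in electronic energy between the minima at the two ends of the path at B3LYP-D3(BJ)/def2-SVP in the gas phase. The next single point gives a reaction energy that comes to -69.2 kcal/mol in electronic energy between the minima at the two ends of the path at B3LYP/def2-SVP//B3LYP-D3(BJ)/def2-SVP in the gas phase. The one after it gives a reaction energy that comes to -70.6 kcal/mol in electronic energy between the minima at the two ends of the path at B3LYP/6-31G(d)//B3LYP-D3(BJ)/def2-SVP in the gas phase. The remaining level gives a reaction energy that comes to -77.2 kcal/mol in electronic energy between the minima at the two ends of the path at M06-2X/6-31G(d)//B3LYP-D3(BJ)/def2-SVP in the gas phase.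

The shifts of the barrier at this saddle point come last. For the single point in the shared basis set, going from B3LYP-D3(BJ)/def2-SVP to B3LYP/def2-SVP//B3LYP-D3(BJ)/def2-SVP, in electronic energy in the gas phase, raises the barrier, counted from the complex of the two partners, by 1.7 kcal/mol. In the other basis set, going from B3LYP-D3(BJ)/def2-SVP to B3LYP/6-31G(d)//B3LYP-D3(BJ)/def2-SVP, in electronic energy in the gas phase, moves the barrier, counted from the complex of the two partners, by 0.9 kcal/mol: the two values count as about the same (this shift includes the effect of dropping the dispersion correction). For the remaining level, going from B3LYP-D3(BJ)/def2-SVP to M06-2X/6-31G(d)//B3LYP-D3(BJ)/def2-SVP, in electronic energy in the gas phase, raises the barrier, counted from the complex of the two partners, by 3.3 kcal/mol. Outside that comparison, ωB97M-V/def2-TZVP, which benchmarks usually find more accurate, gives this step a barrier of 22.9 kcal/mol and a reaction energy of -73.2 kcal/mol on the same geometries.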